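On seeing `C[C:2](=O)/[C:4](N)=[CH:1]\[C:3](N)=O` the forecaster thought of a four-centre arrangement of C2, C4, C1 and C3, from which the two carbonyl carbons would leave the double bond and couple with each other. The drawn structures fix the bookkeeping. In the reactant the acetyl carbon C2 is bonded to C4, which also bears the amino group, and the amide carbon C3 is bonded to C1, which bears a hydrogen. In the products `C[C:2](=O)[C:3](N)=O` and `[CH:1]#[C:4]N` the two carbonyl carbons are bonded to each other, and C4 and C1 share a triple bond. So C3-C2 forms, while C3-C1 breaks and C2-C4 breaks.

For the barrier, the forecaster reasoned that two strong bonds between unsaturated carbons would be given up for one weaker bond between carbonyl carbons and one new pi bond. It expected the conjugation of the reactant to be lost as well. The forecaster argued that a four-centre transition state would have unfavourable orbital overlap, so the barrier should stand well above the energy cost of the reaction itself.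

For the geometry, the forecaster reasoned from the amino group on C4. It thought that this group could stabilise developing cationic character at C4, so the acetyl group should come away from C4 and shift towards C3. The forecaster therefore expected C2-C4 to be strongly stretched at the transition state. It expected C3-C2 to be partly formed there, still well above the length that it assumed for the product. The forecaster concluded that a transition state of so costly a step should look like the products, and it guessed a late one.

The saddle point and the energies are the RGD1 data set's: electronic energies at B3LYP-D3/TZVP in the gas phase, each side as the set optimised it, each molecule on its own. The set assigned the saddle point to this reaction with a trained classifier and reports no path followed from it at a DFT level. Bond orders (Wiberg, IAO basis) and IAO charges are ours, at B3LYP-D3(BJ)/def2-SVP on the set's geometries.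

The new bond between the carbonyl carbons is taken up at the head of the list. The optimised saddle point has C3-C2 measuring 1.85 Å at the transition state, and a C3-C2 bond order of 0.53 goes with that distance. On this length, the forecast of 1.90 Å for C3-C2 is 0.05 Å longer than the calculated value and counts as a hit.

Next comes the bond between the acetyl carbon and the amino-bearing carbon. The same geometry shows C2-C4 measuring 1.61 Å, with a C2-C4 bond order of 0.72. The forecast of 2.20 Å for C2-C4 is 0.59 Å longer than the calculated value.

The other breaking bond, on the amide side, completes the ring of four reacting atoms. Here the computed structure has C3-C1 measuring 2.22 Å and a C3-C1 bond order of 0.21. Setting the two breaking bonds side by side: C3-C1 at the transition state, 2.22 Å, is longer than C2-C4, 1.61 Å. The bond within the alkyne fragment carries a C4-C1 bond order of 1.91 at the transition state.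

How far has each bond come at the saddle point? In shares of the change between reactant and product, C3-C2 has made 59% of its change in bond order, and C3-C1 has made 78% of its change in bond order. For the acetyl side, C2-C4 has made 24% of its change in bond order. Two statements on position are available: C3-C2 is further along than C2-C4 at the transition state, and at the transition state, C2-C4 is less advanced than C3-C1. The unevenness among the three bonds is expressed by a synchronicity of 0.72 at the transition state. As an overall figure, on average the three forming and breaking bonds stand at 54% of their change in bond order at the transition state. Concerning the look of the transition state, the blind forecast that the transition state would be late does not hold: the saddle point is central.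

The energies remain. Between reactant and separate products the calculation finds a 45.5 kcal/mol reaction energy. For the back reaction, in which the alkyne and the keto amide combine, there is a reverse barrier of 54.1 kcal/mol above the separate products. In the forward direction the saddle point gives a barrier above the reactant that comes to 99.6 kcal/mol. Against that figure, the blind forecast of 110.0 kcal/mol for the barrier lies 10.4 kcal/mol over the calculated value.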